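In `C[S:1]C.Fc1ccc([C:4](=[O:2])[O:3][OH:5])cc1>>C[S:1](C)=[O:5].Fc1ccc([C:4]([OH:2])=[O:3])cc1` the bonds to be made are S1-O5 and H5-O2, and the bonds to be broken are O5-H5 and O5-O3.

As drawn, from left to right, this step is an oxidation of a sulfide or thiophene at sulfur by a peracid.

What are the two molecules on the left? The sulfide `C[S:1]C` is dimethyl sulfide, a neutral molecule in which S1 carries two methyl groups and nothing else. The peracid `O=C(OO)c1ccc(F)cc1` is built on a six-membered benzene ring, with a fluorine on one ring carbon and the peracid group on the ring carbon opposite it.

What sits at the reacting atoms of the peracid group? C4 is bonded to the ring, carries O2 through a double bond and carries O3 through a single bond. O3 is joined to O5 by a single bond, and this link is the oxygen-oxygen bond of the molecule. O5 stands at the end of the chain and bears H5.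

Which of the three oxygens goes to sulfur, and where does the hydrogen go? O5 is the oxygen that goes to S1: O5-O3 breaks and S1-O5 forms. H5 goes to O2 on the same peracid group: O5-H5 breaks and H5-O2 forms.

What happens between C4 and its two oxygens? O3-C4 rises to a double bond, and C4-O2 drops to a single bond.

What is new in the products? In dimethyl sulfoxide, `C[S:1](C)=[O:5]`, S1 now bears O5 beside its two methyl groups. In the carboxylic acid `[O:3]=[C:4]([OH:2])c1ccc(F)cc1`, O3 is now the doubly bonded oxygen on C4, and O2 is now the hydroxyl oxygen that bears the former H5.

Gas phase, electronic energies, barriers from the separated molecules; the geometries come from B3LYP-D3(BJ)/def2-SVP. This step's barrier reads 3.4 kcal/mol at B3LYP-D3(BJ)/def2-SVP and 13.2 kcal/mol at ωB97M-V/def2-TZVP, a move by +9.8 kcal/mol. That move has a median of +10.6 kcal/mol in its class (68 steps computed alike) and runs from +9.8 kcal/mol to +12.3 kcal/mol in eight of ten: this step lies at the lower edge of that span. What to allow for on a next step of this class computed alike: 1.7 kcal/mol around the barrier at B3LYP-D3(BJ)/def2-SVP with the class's median added, as in eight of ten or more of these steps. For this step the sum is 14.0 kcal/mol and the barrier at ωB97M-V/def2-TZVP 13.2 kcal/mol: 0.8 kcal/mol apart, within the allowance; taken as it is, the barrier at B3LYP-D3(BJ)/def2-SVP misses that at ωB97M-V/def2-TZVP by 9.8 kcal/mol; this step is one of the 68 steps counted.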